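Let us put the structures on the board: `c1([C@H]2SCC(N2[c:4]2ccc([cH:9][cH:6]2)O)=O)cc(OC)c(OC)c(OC)c1.[CH3:8]>>COc1c(OC)c(OC)cc([C@@H]2N([C:4]3[C@@H:6]([CH:9]=C(C=C3)O)[CH3:8])C(=O)CS2)c1`.

The forecaster reasoned that a ring carbon should take up the methyl radical and give a cyclohexadienyl radical. The change drawn is an attack of a small carbon radical on a carbon of a six-membered aromatic ring. To the forecaster, C6 was an open ring position ortho to the lactam nitrogen and meta to the hydroxyl group. The step should trade the intact ring for a new sigma bond, and the forecaster expected a mild release of energy from that exchange.

It reasoned that the unpaired electron in the adduct would spread over C4, C9 and the ring carbon para to C6. The nitrogen on C4 should then offer some help, but the forecaster judged that help to be small because its lone pair would be committed to the lactam carbonyl group. It pictured the ring as twisted relative to the lactam, and it judged that this would reduce the help further. The forecaster assumed that the hydroxyl carbon would lie on a node and contribute little. The methyl radical was thought to be close to neutral in polarity, and the forecaster concluded that the ring should get no large polar acceleration. A large substrate should also attract the approaching radical a little and lower the energy counted from the isolated molecules. The forecaster concluded that the barrier should lie slightly below that of the parent addition to benzene. The transition state should be early for a mildly exothermic radical addition, and the forecaster expected the forming bond C6-C8 to be long there.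

Now we turn to the calculation. The neural network potential OrbMol v2 supplied both geometries and energies. For the energies, barriers count from the isolated molecules, in gas-phase electronic energy. The balance of the whole step comes to a -18.9 kcal/mol reaction energy, between the separated, relaxed molecules of both sides. The climb comes out as a 7.1 kcal/mol barrier. The blind guess of 7.5 kcal/mol for the barrier ended up 0.4 kcal/mol too high. The path began from one starting conformer.

We look next at the ring around C6, where we read a C4-C6 distance of 1.39 Å at the reactant end of the path and a C6-C9 distance of 1.38 Å at the start of the path. Beside these stand a C4-C6 distance of 1.42 Å in the transition state and a C6-C9 distance of 1.41 Å in the transition structure. The third picture has C4-C6 measuring 1.50 Å at the product end and a C6-C9 distance of 1.50 Å at the path's end. For the new bond we write down a C6-C8 distance of 1.54 Å at the path's product end. Its counterpart on the board is a C6-C8 distance of 2.19 Å at the saddle point. The forecast of 2.30 Å for C6-C8 proved 0.11 Å too long. The potential approximates ωB97M-V with def2-TZVPD. The energy of the separated reactants was raised by four tenths of a kcal/mol, a shift fitted to DFT on steps of this kind.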